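The question is how high the barrier of the step `c1c(c(c(cc1/[CH:8]=[CH:6]/C(O/N=C/c1ccco1)=O)OC)OC)OC.[CH:2]1=[CH:5]C[CH:7]=[CH:1]1>>O(c1c(c(OC)cc([C@H:8]2[C@H:7]3C[C@@H:5]([C@@H:6]2C(O/N=C/c2ccco2)=O)[CH:2]=[CH:1]3)c1)OC)C` stands and how long its two forming bonds, C8-C7 and C6-C5, are at the saddle point.

The forecaster reasoned that the oxime ester carbonyl would withdraw electrons more strongly than a simple alkyl ester. That pull was expected to lower the acceptor orbital of the alkene and help the reaction. Against this, the trimethoxyphenyl ring on C8 should donate into the alkene, and that conjugation should be partly lost at the transition state. The forecaster concluded that this disubstituted alkene should react distinctly slower than a plain acrylate. It reasoned that dispersion and stacking in the gas phase would hold the two large partners together and add to the apparent barrier. The forecaster judged the barrier normal for an unactivated, uncatalysed cinnamate addition. On the two new bonds, the forecaster reasoned that polarisation by the carbonyl would make C8 the electrophilic end. The aryl group was expected to stabilise positive character there. C6 should develop enolate-like character, with its ester group staying conjugated. The forecaster therefore expected the diene to bond somewhat ahead at C8, with C8-C7 shorter than C6-C5. The forecaster had the structures, the bonds that change, the method and the questions, but no number.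

Now the calculation. The reaction is a Diels-Alder reaction. The source of structures and energies is OrbMol v2 (a neural network potential). The potential was fitted to ωB97M-V with def2-TZVPD. A small network taught on related steps at the potential's target DFT level corrected both geometries and energies. Barriers count from the partners' complex, in gas-phase electronic energy. The step has an activation barrier of 19.2 kcal/mol. The blind guess of 21.0 kcal/mol for the barrier proved 1.8 kcal/mol too high. For the step as a whole the computation gives an energy of reaction of -18.7 kcal/mol between the minima at either end. A single arrangement and conformer of the partners was followed, and a lower one is not ruled out.

In the substrate, C8 bears the trimethoxyphenyl ring and C6 bears the ester group. In the cyclopentadiene, C7 and C5 are the two ends of the diene, joined through the methylene carbon. Between the drawn structures, C8-C6, C7-C1 and C2-C5 drop to single bonds, and C1-C2 becomes double. GFN2-xTB gave charges and Wiberg bond orders. The alkene bond of the substrate shows a C8-C6 bond order of 1.41 at the saddle point. Around the diene the same structure has a C7-C1 bond order of 1.44, a C1-C2 bond order of 1.41 and a C2-C5 bond order of 1.47. The bonds that form show a C8-C7 bond order of 0.36 and a C6-C5 bond order of 0.28.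

The product side has C8-C7 of length 1.57 Å at the product end of the path and a C6-C5 distance of 1.57 Å at the product end. For the first forming bond, the computed saddle point shows C8-C7 at 2.13 Å at the saddle. The forecast of 2.14 Å for C8-C7 proved 0.01 Å too long. The other forming bond comes out with C6-C5 at 2.26 Å at the saddle. The guess of 2.33 Å for C6-C5 came out 0.07 Å too long. The carbonyl group on the alkene lies under the diene (endo), and the other approach is not told here.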